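Which bonds change in `O=C[C@H:9]1[CH2:1][C:8](=O)[O:7]1>>O=C[CH:9]=[CH2:1].O=[C:8]=[O:7]`, read from left to right?

The step drawn here, read from left to right, is a loss of carbon dioxide from a beta-lactone ([2+2] cycloreversion to an alkene).

Two bonds break, C1-C8 and C9-O7, and no bond forms between atoms that were apart in the reactant. C1-C9 rises to a double bond, and O7-C8 rises to a double bond. On the left stands a single molecule, a lactone with a four-membered ring and an aldehyde group on one ring carbon. In that ring, C9 carries the aldehyde group and one hydrogen, and it is the stereocentre of the drawing. C1 is a methylene carbon joined to C9 and C8, and C8 carries O7 and a carbonyl oxygen. On the right stand two molecules. C1 and C9 belong to propenal, with C1 as its methylene end, and C9 is no stereocentre there. C8 and O7 belong to carbon dioxide.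

The energies are electronic, in the gas phase; reaction energies are differences between the separate, relaxed molecules of the two sides; the geometries come from B3LYP-D3(BJ)/def2-SVP and stay the same at both levels. From B3LYP/def2-SVP to B3LYP-D3(BJ)/def2-SVP this step's reaction energy goes from -18.3 kcal/mol to -15.3 kcal/mol: a shift of +3.0 kcal/mol. Among the 172 steps counted for this class, the shift has its median at +4.2 kcal/mol; +3.4 kcal/mol to +4.8 kcal/mol holds eight of ten; among those counted, this step lies under that span. With a further step of this class in hand, add 4.2 kcal/mol to its reaction energy at B3LYP/def2-SVP to estimate the one at B3LYP-D3(BJ)/def2-SVP; 0.8 kcal/mol is the margin (how far that span reaches from its median); the margin is on the shift between the two levels alone, not on how accurate either level is. For this step the rule yields -18.3 kcal/mol plus 4.2 kcal/mol, that is -14.1 kcal/mol, against -15.3 kcal/mol at B3LYP-D3(BJ)/def2-SVP; the difference, 1.2 kcal/mol, is outside the margin.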